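`C[C:4]#[C:5][C:2](C)(N)[O:3]C`

The bond C4-O3 has to be made and the bond C2-O3 has to be broken in the reaction `C[C:4]#[C:5][C:2](C)(N)[O:3]C>>C[C:4](=[C:5]=[C:2](C)N)[O:3]C`. The bonds that change in this step: a carbon-oxygen bond forms, a carbon-oxygen bond breaks, a carbon-carbon single bond becomes a double bond and a carbon-carbon triple bond becomes a double bond; the members of its class, steps that start from one molecule, drawn from two public data sets and recomputed here, share this pattern. In the steps of one class the same bonds change and the same ones share an atom; the members have at most 8 non-hydrogen atoms.

The reactant `C[C:4]#[C:5][C:2](C)(N)[O:3]C` is an open-chain alkyne whose triple bond joins C4 and C5. C4 carries a methyl group as its one further substituent. C5 is bonded to C2, a saturated carbon with four different neighbours: C5, a methyl group, an amino group and the oxygen O3. O3 belongs to a methoxy group, bonded to C2 on one side and to a methyl carbon on the other. Reactant and product are neutral isomers, each with six carbons, one nitrogen and one oxygen. The methoxy group passes from C2 to C4, across C5. C4-C5 drops to a double bond and C2-C5 rises to a double bond. At the saddle point the reacting atoms O3, C2, C5 and C4 form a ring of four atoms. The product `C[O:3][C:4](C)=[C:5]=[C:2](C)N` is an allene with C5 as its central carbon, double-bonded to both C4 and C2; C4 now bears the methoxy group beside its methyl group, and C2 bears a methyl group and the amino group.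

Electronic energies in the gas phase, barriers from the minimum at the reactant end of the path; both levels on geometries from B3LYP-D3(BJ)/def2-SVP. Between B3LYP-D3(BJ)/def2-SVP and ωB97M-V/def2-TZVP this step's barrier moves by +4.9 kcal/mol: from 51.0 kcal/mol to 55.9 kcal/mol. In its class, 34 steps computed alike, the same change comes to +0.1 kcal/mol in the median and to between -0.8 kcal/mol and +3.0 kcal/mol in eight of ten: this step lies over the upper end of that span. In the median the class hardly moves, by +0.1 kcal/mol: what matters is the allowance; take the barrier at B3LYP-D3(BJ)/def2-SVP of a next step computed alike and add the median of its class; the barrier at ωB97M-V/def2-TZVP should lie within 2.9 kcal/mol of that: of the steps counted, eight of ten or more bear that out. This step's own barriers, 51.0 kcal/mol at B3LYP-D3(BJ)/def2-SVP and 55.9 kcal/mol at ωB97M-V/def2-TZVP, differ by 4.9 kcal/mol; the sum with the median, 51.1 kcal/mol, is 4.8 kcal/mol off, outside the allowance. This step is itself among the 34 steps counted.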